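Notes to self on this pair. The step as drawn, hydrogen member: `[CH:2]#[N+:3][S-:8].CC[C:6](C=O)=[CH2:1]>>CC[C@@:6]1(C=O)[S:8][N:3]=[CH:2][CH2:1]1`. The sulfur partner is the nitrile sulfide `[CH:2]#[N+:3][S-:8]`, with a lone hydrogen on C2, and in the other member it is `FC(F)[C:2]#[N+:3][S-:8]`, with a difluoromethyl group on C2. The aldehyde partner `[CH2:1]=[C:6](C=O)CC` appears in both members: C6 bears the ethyl and formyl groups, and C1 is a bare methylene end. C2-C1 and S8-C6 form. The varied group sits directly on C2, an atom that takes a new bond, and N3 stands next to it. S8 lies at the other end of the same molecule.

From the structures one would expect the filled orbital of the nitrile sulfide to meet the empty orbital of the aldehyde partner. The forecaster reasoned that the difluoromethyl group would pull electron density through induction. It reasoned that this would pull down the filled orbital and weaken the match with the acceptor alkene. The forecaster thought the unsubstituted nitrile sulfide would start high in energy and would have the smaller climb to the transition state. The forecaster expected the hydrogen member to have the lower barrier and gave a size for the margin.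

Barriers are counted from the separated molecules; unless something else is named they are given in electronic energy, in the gas phase, at ωB97M-V/def2-TZVP//B3LYP-D3(BJ)/def2-SVP. As for the direction, the blind forecast that the hydrogen member would have the lower barrier does not hold: the barrier in electronic energy above the separated molecules at ωB97M-V/def2-TZVP//B3LYP-D3(BJ)/def2-SVP in the gas phase for the hydrogen member, 7.7 kcal/mol, is higher than that for the difluoromethyl member, 5.2 kcal/mol. The blind forecast of 2.0 kcal/mol for the gap by which the hydrogen member would lie below the other, both barriers taken in electronic energy above the separated molecules at ωB97M-V/def2-TZVP//B3LYP-D3(BJ)/def2-SVP in the gas phase, came out 4.5 kcal/mol too large. Stepping across the pair, the barrier in electronic energy above the separated molecules at ωB97M-V/def2-TZVP//B3LYP-D3(BJ)/def2-SVP in the gas phase of the difluoromethyl member lies 2.5 kcal/mol below that of the hydrogen member.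

Now the transition states themselves, one member beside the other. For what comes next, by bond order is meant the Wiberg bond order in the IAO basis, by charge the IAO charge, at B3LYP-D3(BJ)/def2-SVP. The transition state is early in both members. The group stands on C2. The bonds to ask about are C2-C1, then S8-C6, and with them the charges on C1 and C6. The two members are about the same in the share of its change in bond order that C2-C1 has made, the share of its change in bond order that S8-C6 has made, the charge on C1 and the charge on C6, all at the transition state. Next, C2 itself, where the group sits: the charge on C2 at the transition state of the difluoromethyl member, 0.07 e, is more positive than that at the transition state of the hydrogen member, -0.04 e. At the other end of the same molecule, S8 carries 0.04 e on S8 at the transition state of the hydrogen member, against 0.06 e on S8 at the transition state of the difluoromethyl member.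

For the end of the step, the reaction energy in electronic energy between the separate, relaxed molecules of the two sides at ωB97M-V/def2-TZVP//B3LYP-D3(BJ)/def2-SVP in the gas phase for the difluoromethyl member, -57.7 kcal/mol, is lower than that for the hydrogen member, -51.0 kcal/mol. Last pair to keep for later: the barrier in electronic energy above the separated molecules at B3LYP-D3(BJ)/def2-SVP in the gas phase for the hydrogen member, 2.2 kcal/mol, is higher than that for the difluoromethyl member, -0.3 kcal/mol.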